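Reactant end of the path, every bond still as drawn in the ketone. The step as drawn is `COC(=O)[C:7]1=[C:4](c2cccc([N+](=O)[O-])c2)[CH2:8][C:9](=[O:2])[CH2:3]1>>COC(=O)[C:7]([C:4](c1cccc([N+](=O)[O-])c1)=[CH2:8])=[CH2:3].[C-:9]#[O+:2]`. As drawn, from left to right, this step is a cheletropic loss of carbon monoxide from a cyclic ketone to a diene.

The reactant, `COC(=O)[C:7]1=[C:4](c2cccc([N+](=O)[O-])c2)[CH2:8][C:9](=[O:2])[CH2:3]1`, has a ring of five carbons: going round, C3, C7, C4, C8 and C9, with C9 closing back onto C3. C9 is the ketone carbon, doubly bonded to O2 and flanked by the two methylene carbons C3 and C8. Opposite C9, the atoms C7 and C4 share the ring's carbon-carbon double bond.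

Now the substituents. C7 carries the methyl ester, attached through its carbonyl carbon, and its other ring neighbour is C3. C4 carries the aryl group, a phenyl ring with a nitro group meta to the point of attachment, and its other ring neighbour is C8. The two ring methylenes therefore differ in their surroundings: C3 sits next to the ester-bearing carbon, C8 next to the aryl-bearing carbon. Besides their ring bonds, C3 and C8 bear only hydrogens. C9 bears only O2 and its two ring neighbours.

Which bonds have to change? Two break: C8-C9 and C3-C9. These are the two bonds that hold C9 in the ring, and with both gone, C9 and O2 leave as carbon monoxide, `[C-:9]#[O+:2]`. The remaining changes are changes of order among bonds that stay. C8-C4 rises to a double bond, C7-C3 rises to a double bond, and C4-C7 drops to a single bond. C9-O2 goes from the drawn double bond of the ketone to the triple bond of carbon monoxide. What remains of the ring is the open chain C3, C7, C4, C8, the diene `[CH2:3]=[C:7]([C:4](=[CH2:8])c1cccc([N+](=O)[O-])c1)C(=O)OC`, with C3 and C8 as its methylene ends. The ester on C7 and the aryl group on C4 stay where they were, now on the two inner carbons of the diene.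

How far along its path does the saddle point of this step lie, and where does that stand among steps of its class?

At B3LYP-D3(BJ)/def2-SVP in the gas phase: electronic energies, counted from the minimum at the reactant end of the path; a bond's progress is the share made of its change in Wiberg bond order between the path's two ends. The step has a barrier of 54.9 kcal/mol and a reaction energy of +29.1 kcal/mol. The saddle point in numbers: C8-C9 2.19 Å (bond order 0.36) and C3-C9 2.08 Å (bond order 0.43). On the mean the two breaking bonds have come 60% of their way at the saddle point; the 333 steps of its class computed alike show a median of 58%, eight of ten between 56% and 60%: this step lies at the upper edge of that span, within a point of its end. These steps split at their median reaction energy, +28.4 kcal/mol: the less uphill half has its saddle points at a median of 57%, the other half at 58%: within a point of each other: in this class the two halves do not part; this step is of the more uphill half. Three classes computed alike, in the order of their median reaction energies, each with that median and with the median of how far the bonds have come at its saddle points: a 1,3-dipolar cycloaddition of a nitrile sulfide to an alkene, 410 steps: -33.6 kcal/mol, 27%; a transfer of two hydrogens from formic acid to a carbonyl group, drawn as one step, 66 steps: -17.7 kcal/mol, 42%; this step's class, 333 steps: +28.4 kcal/mol, 58%. Eight of ten or more of the steps of this step's class keep within 2 points of its median; allow for as much on a next step of the class. With the geometries unchanged, a better level, ωB97M-V/def2-TZVP, gives this step a reaction energy of +23.7 kcal/mol. At ωB97M-V/def2-TZVP the median reaction energy for this step's class would be about +24 kcal/mol in place of +28.4 kcal/mol. At ωB97M-V/def2-TZVP the median reaction energy for the 1,3-dipolar cycloaddition of a nitrile sulfide to an alkene would be about -44 kcal/mol in place of -33.6 kcal/mol.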